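The bonds to be made and broken are named by the atom labels of `C[N+:5]([B-:4](F)(F)[CH2:1][C:3](c1cccnc1)=[CH2:8])=[CH2:6]>>C[N:5]([B:4](F)F)[CH2:6][CH2:8][C:3](c1cccnc1)=[CH2:1]`. C8-C6 forms. C1-B4 breaks. As drawn, from left to right, this step is a transfer of the allyl group from boron to the imine carbon within the adduct of an allylborane with an imine, over a ring of six, giving an aminoborane. In the reactant, B4 is a four-coordinate boron with a formal negative charge, and its neighbours are two fluorine atoms, the methylene carbon C1 and the nitrogen N5. N5 bears the formal positive charge, a methyl group and a double bond to the methylene carbon C6. C1 is joined to C3. C3 carries a double bond to the terminal methylene carbon C8 and a pyridine ring, attached through a ring carbon that is separated from the ring nitrogen by one further carbon. In the product the formal charges are gone: N5 is a neutral nitrogen with three single bonds, to the methyl group, to B4 and to C6, and B4 is a three-coordinate boron. N5-C6 drops to a single bond. C3-C1 rises to a double bond, and C8-C3 drops to a single bond. The product has the chain N5, C6, C8, C3, with C1 as the terminal methylene carbon at C3. At the saddle point, the six atoms C1, C3, C8, C6, N5 and B4 form the ring of the reacting atoms, and its shape is a boat. Barriers are heights above the reactant at its lowest located minimum; one level serves throughout, B3LYP-D3(BJ)/def2-SVP, and the energies are electronic; every structure stays as optimised in the gas phase; a solvent model changes the energy alone. The barrier of this step is 13.1 kcal/mol in the gas phase, 15.4 kcal/mol in a conductor-like polarizable continuum model of acetonitrile, a shift of +2.3 kcal/mol with the change of medium. Taking the 81 counted steps of the class together, the median of the shifts is +2.1 kcal/mol, and +0.9 kcal/mol to +3.2 kcal/mol is the span of eight in ten; this step, itself counted, lies within that span. As for a further step of this class, add 2.1 kcal/mol to the value in the gas phase, and the result estimates that step's barrier in the conductor-like model of acetonitrile; the margin on that is 1.2 kcal/mol, the farthest that the span runs from its median; that margin is on the change of medium alone; at 1.2 kcal/mol the margin is over half of the median's 2.1 kcal/mol: the rule says which way the barrier shifts rather than how far. This step's barrier by the rule is 13.1 kcal/mol plus 2.1 kcal/mol, which is 15.2 kcal/mol; computed in the conductor-like model of acetonitrile, the barrier is 15.4 kcal/mol, and that leaves 0.2 kcal/mol, inside the margin; without the 2.1 kcal/mol of the rule the gap is 2.3 kcal/mol.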